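What can be read off the drawing before any number is asked for? The reactant `C[C:8](=O)[N:4]1C[CH2:3]1` is a three-membered ring of one nitrogen and two carbons. N4 carries an acetyl group through the carbonyl carbon C8, which also holds a methyl group and the doubly bonded oxygen. C3 is a ring methylene carbon next to N4, and H3 is one of its hydrogens. The products are `C[CH:8]=O` and `C1[N:4]=[CH:3]1`. Setting the two sides next to each other, C8-H3 forms, C3-H3 breaks and C8-N4 breaks, while N4-C3 rises to a double bond. The reacting atoms C3, N4, C8 and H3 make a ring of four atoms at the transition state.

What would one expect from the structures alone? The forecaster reasoned that a hydrogen handed over within so tight a ring is poorly aligned, and that the barrier should therefore be high. It reasoned further that the product ring with its double bond would cost energy and that the amide's delocalisation would be lost. The forecaster thought that stretching C8-N4 would give the lone pair back to N4 for the new double bond and would leave C8 ready to take up H3. C8-N4 was therefore expected to be strongly elongated and further along at the saddle point than C3-H3, which was expected to be stretched to a lesser degree.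

The data set of Grambow, Pattanaik and Green gives the saddle point and the energies at ωB97X-D3/def2-TZVP: electronic energies in the gas phase, each side as the set optimised it, the molecules of a side together as one complex. Ours, at B3LYP-D3(BJ)/def2-SVP on the set's geometries, are the bond orders (Wiberg, IAO basis), the IAO charges and any energy named at that level. The set checked that the motion of the imaginary mode fits the bonds that change, and it reports no path followed down from the saddle point.

How long are the three bonds at the saddle point? The optimised structure has C8-H3 at 1.29 Å and C3-H3 at 1.43 Å and C8-N4 at 1.97 Å at the transition state. For scale, the same two breaking bonds show a C3-H3 distance of 1.09 Å in the reactant and a C8-N4 distance of 1.39 Å. On the bond to hydrogen that breaks: the blind forecast of 1.40 Å for C3-H3 at the transition state came out 0.03 Å too short, which counts as a hit. The forecast of 1.98 Å for C8-N4 came out 0.01 Å too long, which counts as a hit.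

Lengths of unlike bonds are hard to weigh against each other, so what do the bond orders say? In shares of change, C3-H3 stands at 66% of its change in bond order, and C8-N4 stands at 66% of its change in bond order. Turning to these two breaking bonds as a pair: the blind forecast that C8-N4 would be further along than C3-H3 at the transition state does not hold: C8-N4 and C3-H3 are about equally far along at the transition state. For the new bond, C8-H3 stands at 56% of its change in bond order at the transition state. Where does that place the structure as a whole? The three forming and breaking bonds have made 62% of their change in bond order on average, and the saddle point is late.

Does the ring bond take part as well? The calculation finds an N4-C3 bond order of 1.25 at the transition state.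

How high is the climb? It comes out as a barrier above the reactant that comes to 91.6 kcal/mol. As to that height, the blind forecast of 62.0 kcal/mol for the barrier came out 29.6 kcal/mol too low. How do the two sides compare? Between them stands a reaction energy that comes to 41.7 kcal/mol. For the way back there is a 50.0 kcal/mol reverse barrier above the products' complex.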